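A: Start from `CC(C)C/[CH:6]=[CH:8]/[O:2][CH2:5][CH:3]=[CH2:4]`. O2 links two unsaturated arms. On one side stands the enol ether double bond C6-C8, with O2 on C8 and an isobutyl group on C6. On the other side stands the allyl arm, C5 bound to O2, then C3, then the terminal methylene C4.
B: And the product `CC(C)C[C@@H:6]([CH2:4][CH:3]=[CH2:5])[CH:8]=[O:2]`?
A: There C6 carries the allyl chain through C4, and C8 has become an aldehyde carbon. One bond, C6-C4, forms. One bond, O2-C5, breaks.
B: The rest is a shift of double bonds?
A: Yes. C8-O2 rises to a double bond, and C5-C3 rises to a double bond. C6-C8 drops to a single bond, and C3-C4 drops to a single bond. C6 ends as a stereocentre bearing the isobutyl group, the allyl chain and the formyl group.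
B: Which atoms take part at the saddle point?
A: O2, C5, C3, C4, C6 and C8. In the calculation the reacting atoms form a ring of six atoms, and its shape is a boat.
B: Then how high is the barrier, and how far does its value depend on the method applied to the same geometries?
A: The convention comes before any value: what follows is electronic energy at ωB97M-V/def2-TZVP on geometries from B3LYP-D3(BJ)/def2-SVP in the gas phase wherever nothing else is named, with each barrier counted from the reactant at its lowest located minimum.
B: And under that convention?
A: The boat saddle point has a barrier in electronic energy above the reactant at its lowest located minimum at ωB97M-V/def2-TZVP//B3LYP-D3(BJ)/def2-SVP in the gas phase that comes to 37.3 kcal/mol.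
B: What do the other methods give?
A: Set side by side, on the geometries optimised at B3LYP-D3(BJ)/def2-SVP, the saddle point's and those of the minima on both sides, the barrier in electronic energy above the reactant at its lowest located minimum in the gas phase comes to 31.2 kcal/mol at B3LYP-D3(BJ)/def2-SVP, 34.8 kcal/mol at PBE0-D3(BJ)/def2-SVP, 37.0 kcal/mol at ωB97X-D/def2-TZVP and 37.3 kcal/mol at ωB97M-V/def2-TZVP.
B: How does each stand against the method of the geometry?
A: For one of them, in electronic energy in the gas phase, the change from B3LYP-D3(BJ)/def2-SVP to PBE0-D3(BJ)/def2-SVP//B3LYP-D3(BJ)/def2-SVP raises the barrier, counted from the reactant at its lowest located minimum, by 3.5 kcal/mol.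
B: And the other?
A: There, in electronic energy in the gas phase, the change from B3LYP-D3(BJ)/def2-SVP to ωB97X-D/def2-TZVP//B3LYP-D3(BJ)/def2-SVP raises the barrier, counted from the reactant at its lowest located minimum, by 5.7 kcal/mol.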